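`[CH:6]#[N+:2][CH2-:4].N#CC[N:8]=[CH2:7]>>N#CC[N:8]1[CH2:4][N:2]=[CH:6][CH2:7]1`

`CC[C:6]#[N+:2][CH2-:4].N#CC[N:8]=[CH2:7]>>CC[C:6]1=[N:2][CH2:4][N:8](CC#N)[CH2:7]1`

The two reactions shown share their class: either one, taken from left to right as drawn, is a 1,3-dipolar cycloaddition of a nitrile ylide to an imine.

Both reactions have one left-hand partner in common, the imine, in which C7 is doubly bonded to N8 and N8 bears a cyanomethyl group. Beside it stands the nitrile ylide. In the hydrogen member and in the ethyl member alike, C6 of the ylide is triply bonded to the positively charged N2, and N2 is joined to C4, a methylene carbon with a negative formal charge. The right-hand side of each reaction is a single molecule that contains a five-membered ring. That ring has two new bonds: C6-C7 and C4-N8 form. C7-N8 drops to a single bond. The formal charges on N2 and C4 are gone, and the triple bond of the ylide's carbon and nitrogen appears on the right-hand side as a double bond. The one group that is changed stands on C6: a hydrogen atom in the hydrogen member, an ethyl group in the ethyl member. On the left-hand side it sits directly on C6, an atom whose bonds change. On the right-hand side it sits on C6 again, now the ring carbon bonded to C7 and N2.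

A reaction energy is, for both members, the difference between the separate, relaxed molecules of the two sides, left-hand side subtracted from right-hand side; the reaction energies compared come from the single level B3LYP-D3(BJ)/def2-SVP, for the gas phase; lower means more negative or less positive, and a lower member is named only where the two differ by more than 1.0 kcal/mol; the four numbers rest on the structures optimised at B3LYP-D3(BJ)/def2-SVP, on which the harmonic frequencies are computed at the same level; in the free energies the temperature is 298.15 K and each molecule is an ideal gas at 1 atm; a product that is one molecule has less free motion than the two reactants had, and only the free energy counts that loss of entropy.

For the reaction energy in electronic energy the calculation returns -64.2 kcal/mol for the hydrogen member and -66.5 kcal/mol for the ethyl member: a difference of 2.3 kcal/mol, and the ethyl member lies lower.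

The hydrogen member has a reaction energy of -45.5 kcal/mol in free energy, the ethyl member one of -47.5 kcal/mol; the difference comes to 2.0 kcal/mol, and the lower value belongs to the ethyl member.

The ethyl member's reaction energy less the hydrogen member's equals the energy of an exchange on paper, in which the ethyl member's reaction runs forwards and the hydrogen member's backwards.

Between electronic energy and free energy the shifts in reaction energy are +18.7 kcal/mol for the hydrogen member, +19.0 kcal/mol for the ethyl member: the difference goes from -2.3 kcal/mol to -2.0 kcal/mol, a change of 0.3 kcal/mol.

The count for this class covers 41 pairs built from 41 reactions: the median shift of a reaction energy is 19.2 kcal/mol in size, the median change of a difference 0.3 kcal/mol; eight in ten differences change by 0.5 kcal/mol or less; a lower member can be named in electronic energy in 35 pairs: in free energy the same member is lower in 32, the other in none, and the call is too close in 3; the pairs counted for the class include this pair.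

If a pair is a new one of this class, estimate the difference in free energy by the one in electronic energy; eight times out of ten the two lie within 0.5 kcal/mol; in 32 of the 35 ranked pairs the lower member stays the same; for a single reaction energy the median shift is 19.2 kcal/mol: at least twice a difference's 0.3 kcal/mol; whether the harmonic treatment is right in itself, these counts do not say.

Carried over unchanged, this pair's difference would be off by 0.3 kcal/mol, within the 0.5 kcal/mol allowed; the ranking is the same both times: the ethyl member lies lower in electronic energy and in free energy.

How often such an estimate holds was counted on some computed cases of the class; for further cases it may hold less often.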